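Read the groups at the reacting atoms off the reaction as drawn: `CC(=O)N(C)[C:6]1=[C:2](C(F)(F)F)[N:7](C)[C:3](=[O:1])[C:8]1=O>>CC(=O)N(C)[C:6](/[C:2](C(F)(F)F)=[N:7]/C)=[C:8]=O.[C-:3]#[O+:1]`.

As drawn, from left to right, this step is a loss of carbon monoxide from a pyrrole-2,3-dione to an imidoylketene.

What does the reactant carry at its reacting atoms? In `CC(=O)N(C)[C:6]1=[C:2](C(F)(F)F)[N:7](C)[C:3](=[O:1])[C:8]1=O` a trifluoromethyl group sits on C2 and a methyl group sits on N7. C6 bears a nitrogen outside the ring, and that nitrogen carries a methyl group and an acetyl group. O1 is the carbonyl oxygen on C3, and C8 carries a carbonyl oxygen as well.

How are these atoms joined? The ring has five atoms, running C6, C2, N7, C3, C8 and back to C6. As drawn, C6 and C2 share the one carbon-carbon double bond of the ring, and C3 and C8 are neighbouring carbonyl carbons. N7 links C2, the carbon with the trifluoromethyl group, to C3. C6, the carbon with the acetyl-bearing nitrogen, stands between C2 and C8.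

Which bonds break? N7-C3 breaks and C3-C8 breaks. These are the two ring bonds at C3, so C3 and O1 leave the ring as one unit. No bond forms between atoms that were apart in the reactant.

What does the departing unit become? It is `[C-:3]#[O+:1]`, and C3-O1 rises to a triple bond.

What becomes of the atoms left behind? The ring is open, and `CC(=O)N(C)[C:6](/[C:2](C(F)(F)F)=[N:7]/C)=[C:8]=O` holds N7, C2, C6 and C8 as a chain. Three bonds along that chain change their order. N7-C2 rises to a double bond. C6-C2 drops to a single bond. C8-C6 rises to a double bond. C8 now stands between C6 and its carbonyl oxygen, with a double bond to each.

Which groups stay where they were? The product keeps every heavy atom of the reactant except C3 and O1. The nitrogen with its acetyl and methyl groups stays on C6, the trifluoromethyl group stays on C2, and the methyl group stays on N7.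

A bond's progress is the share made of its change in Wiberg bond order from end to end of the path; the energies, electronic, in the gas phase, at B3LYP-D3(BJ)/def2-SVP, count from the minimum at the reactant end of the path. The step has a barrier of 49.6 kcal/mol and a reaction energy of +41.1 kcal/mol. The saddle point has N7-C3 at 2.18 Å (bond order 0.25) and C3-C8 at 2.25 Å (bond order 0.24).

76%: so far, on the mean, the two breaking bonds have come at the saddle point; over 182 steps of the class, computed alike, the median is 74%, and the middle eight tenths run from 71% to 77%: this step lies at the upper edge of that span, within a point of its end. Up to a reaction energy of +37.8 kcal/mol, their median, these steps make up the less uphill half, with saddle points at a median of 73%; the other half at 75%: in this class the bonds have come less far at the saddle points of the less uphill steps; this step is of the more uphill half. Its class beside two others computed alike, in the order of their median reaction energies; each gives that median and the median of how far the bonds have come at the saddle points: a gas-phase four-centre addition of a single alcohol molecule across the two carbons of a ketene, 30 steps: -38.7 kcal/mol, 46%; a [4+2] cycloaddition of an alpha-oxoketene with a carbonyl compound to a 1,3-dioxin-4-one, 136 steps: -22.6 kcal/mol, 24%; this step's class, 182 steps: +37.8 kcal/mol, 74%. On a next step of this step's class allow for 3 points to either side of the class's median: eight of ten or more of its steps lie within that; less far the less uphill that next step is. B3LYP-D3(BJ)/def2-SVP puts this step's reaction energy too high: on the same geometries ωB97M-V/def2-TZVP gives +32.4 kcal/mol. At ωB97M-V/def2-TZVP the median reaction energy for this step's class would be about +29 kcal/mol in place of +37.8 kcal/mol.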